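Made and broken in `Brc1ccc([N+:6]([BH3-:4])=[CH2:9])cc1>>Brc1ccc([N:6]([BH2:4])[CH3:9])cc1`: H4-C9 forms and B4-H4 breaks. The step drawn here, read from left to right, is a hydride shift from boron to carbon in the Lewis adduct of a borane and an imine. The step starts from the Lewis adduct of the borane and the imine, and the B-N bond stays; the saddle point and the path are computed here for that adduct alone, in the gas phase.

Start with the reactant. B4 carries three hydrogens, H4 among them, along with a formal negative charge, and its fourth bond goes to N6. N6 has a formal positive charge and three partners: B4, the methylene carbon C9 through a double bond, and a benzene ring with bromine on the carbon opposite the nitrogen. C9 carries two hydrogens, and its only heavy-atom partner is N6. The drawing has no bond between B4 and C9; N6 links them, and H4 has to pass from one of these neighbours of N6 to the other. In the product C9-N6 drops to a single bond and the formal charges on B4 and N6 are gone. C9 is a methyl carbon with the former H4 as its third hydrogen, and B4 bears two hydrogens.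

The geometries come from B3LYP-D3(BJ)/def2-SVP; the barriers, electronic energies in the gas phase, count from the reactant at its lowest located minimum. Between B3LYP-D3(BJ)/def2-SVP and B3LYP-D3(BJ)/def2-TZVP this step's barrier moves by +0.3 kcal/mol: from 26.4 kcal/mol to 26.7 kcal/mol. In its class the 108 steps computed alike have a median move of +0.3 kcal/mol; eight of ten moves range from -0.4 kcal/mol to +0.7 kcal/mol: this step lies inside that span. The class's median move, +0.3 kcal/mol, is slight, and the allowance is what counts; the class's median added to the barrier at B3LYP-D3(BJ)/def2-SVP estimates the barrier at B3LYP-D3(BJ)/def2-TZVP for a next step computed alike, 0.7 kcal/mol being the allowance: eight of ten or more of the steps counted came within the allowance. With no median added, this step's two barriers, 26.4 kcal/mol and 26.7 kcal/mol, are 0.3 kcal/mol apart; once the median is added the distance is 0.0 kcal/mol (the sum: 26.7 kcal/mol): within the allowance. The 108 steps counted include this step.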